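`Br[C:2]#[N+:9][O-:1].C/[CH:4]=[CH:7]\c1ccc(C(F)(F)F)cc1`

How do these two molecules end up in one ring, and how high is the climb on the way there?

Good question, and the place to begin is with the bonds. C2-C7 and O1-C4 have to be made, and those are the two new bonds of this step. No bond in the drawing has to break completely. Here is the reaction as drawn, with the reacting atoms labelled: `Br[C:2]#[N+:9][O-:1].C/[CH:4]=[CH:7]\c1ccc(C(F)(F)F)cc1>>C[C@@H:4]1[O:1][N:9]=[C:2](Br)[C@@H:7]1c1ccc(C(F)(F)F)cc1`. As drawn, from left to right, this step is a 1,3-dipolar cycloaddition of a nitrile oxide to an alkene.

Let us read the left side slowly. In the nitrile oxide, C2 carries the bromine and stands in a triple bond to N9. N9 carries O1, which has the negative formal charge, while N9 has the positive one. In the alkene, C4 and C7 are the two double-bonded carbons. C4 bears the methyl group, and C7 bears the benzene ring with the trifluoromethyl group on it.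

Now the right side. The bromine still sits on C2, the methyl group still on C4, and the benzene ring still on C7. C7-C4 drops to a single bond. C2-N9 drops to a double bond. The product holds a ring of five atoms, and walking round it you meet C2, N9, O1, C4 and C7 in turn.

With the structures read, we can go along the path. Here the level is B3LYP-D3(BJ)/def2-SVP in the gas phase, energies are told in electronic energy and a barrier is measured from the complex of the two partners, save where something else is named. The charges are IAO charges and the bond orders are of Wiberg's kind, in the IAO basis.

Where does the transition state lie? 30% of the stretch of the path in which the bonds change lies before the transition state. How high does it stand? The calculation finds a barrier that comes to 13.1 kcal/mol above the complex of the two partners, in electronic energy at B3LYP-D3(BJ)/def2-SVP in the gas phase. Beside that value stands a barrier that comes to 15.7 kcal/mol above the complex of the two partners, in electronic energy at ωB97M-V/def2-TZVP//B3LYP-D3(BJ)/def2-SVP in the gas phase. How far have the two forming bonds come there? At the transition state the two forming bonds stand, on average, at 24% of their change in bond order; under 40% counts as early and over 60% as late, so it is early; the per cent of the stretch measures something else, the place on the way. The path runs in one stage.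

Keep your eye on C2-C7 and O1-C4 as we walk on: once 49% of the stretch of the path in which the bonds change lies behind, the electronic energy at B3LYP-D3(BJ)/def2-SVP in the gas phase has come to 8.8 kcal/mol above the complex of the two partners; C2-C7 measures 2.03 Å (bond order 0.52), O1-C4 measures 2.18 Å (0.40). Stay with those same atoms, C2, C7, O1 and C4: once 99% of that stretch lies behind, the energy has come to -31.8 kcal/mol; C2-C7 measures 1.57 Å (bond order 0.95), O1-C4 measures 1.60 Å (0.84). The path goes on beyond the point at 99% of that stretch: the energy there is still 10.9 kcal/mol above the minimum at the product end of the path. The step as a whole has a reaction energy that comes to -42.7 kcal/mol between the minima at the two ends of the path, in electronic energy at B3LYP-D3(BJ)/def2-SVP in the gas phase. On the same geometries the more reliable ωB97M-V/def2-TZVP gives this step a reaction energy of -53.0 kcal/mol.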